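Take the groups around the reacting atoms in `CS[C:9](=[S:6])[O:5][C@@:4](C)(C(F)(F)F)[CH3:1]>>CS[C:9]([SH:6])=[O:5].C[C:4](C(F)(F)F)=[CH2:1]`. As drawn, from left to right, this step is a Chugaev elimination. The one starting molecule, `CS[C:9](=[S:6])[O:5][C:4](C)([CH3:1])C(F)(F)F`, has an oxygen, O5, linking two carbons, C4 and C9. C4 bears four groups: O5, the trifluoromethyl group, an unlabelled methyl group and the methyl carbon C1. It has no hydrogen of its own. H1 is one of the three hydrogens on C1. C9 is the thiocarbonyl carbon: it holds O5 by a single bond, S6 by a double bond, and a methylthio group by a single bond. S6 has no other neighbour in the starting molecule.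

H1 moves from C1 to S6: the H1-C1 bond breaks and the H1-S6 bond forms. On the other side of the molecule, C1-C4 rises to a double bond, O5-C9 rises to a double bond, and C9-S6 drops to a single bond. The C4-O5 bond breaks, and this parts the molecule into two products. One is `CS[C:9](=[O:5])[SH:6]`, in which C9 bears the methylthio group, a carbonyl oxygen and a sulfur that now carries a hydrogen. The other is the alkene `[CH2:1]=[C:4](C)C(F)(F)F`, in which C4 keeps the trifluoromethyl group and the unlabelled methyl group, and C1 has two hydrogens left. At the saddle point the reacting atoms form a ring of six atoms: C9, S6, H1, C1, C4 and O5.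

Geometries from B3LYP-D3(BJ)/def2-SVP; on them electronic energies in the gas phase, barriers from the reactant at its lowest located minimum. The barrier of this step: 33.1 kcal/mol at B3LYP-D3(BJ)/def2-SVP; 39.9 kcal/mol at ωB97M-V/def2-TZVP; the move, +6.8 kcal/mol. In its class, 105 steps computed alike, the same change comes to +6.2 kcal/mol in the median and to between +5.3 kcal/mol and +7.5 kcal/mol in eight of ten: this step lies inside that span. For a next step of this class computed alike: add the class's median to the barrier at B3LYP-D3(BJ)/def2-SVP and allow for 1.3 kcal/mol: in eight of ten or more of these steps the sum lay that near the barrier at ωB97M-V/def2-TZVP. For this step too the sum came within the allowance: 39.3 kcal/mol, 0.6 kcal/mol from its barrier at ωB97M-V/def2-TZVP; without the median added the miss is 6.8 kcal/mol; this step is itself among the 105 steps counted.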